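`FC(F)(F)c1cccc(-c2cccc[c:9]2[N+:7]#[C-:2])c1`

Notes on this one, reading the reacting atoms off the drawing. C9 is a carbon of a benzene ring and carries the isocyano group: N7 is attached to C9, and C2 is the terminal atom of the group. N7 bears a formal positive charge and C2 a formal negative charge. One ring neighbour of C9 carries a hydrogen. The other ring neighbour carries a second benzene ring through a carbon-carbon single bond, and on that second ring a trifluoromethyl group stands meta to the link. The reaction as drawn: `FC(F)(F)c1cccc(-c2cccc[c:9]2[N+:7]#[C-:2])c1>>FC(F)(F)c1cccc(-c2cccc[c:9]2[C:2]#[N:7])c1`. As drawn, from left to right, this step is a rearrangement of an isocyanide to a nitrile.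

Both sides hold the same atoms, with one molecule on each side, and every hydrogen stays where it is. Two labelled bonds change, and both are at C9. C9-N7 breaks. C9-C2 forms. The carbon-nitrogen triple bond of the group is drawn in both structures, while N7 and C2 trade places relative to the ring: in the reactant the nitrogen is the atom on the ring and the carbon is the outer atom. C2 starts with one bonded neighbour, and N7 starts with two. Neither of them carries a substituent. C9 keeps its two ring bonds, and the link between the rings and the trifluoromethyl group are the same on both sides. New in the product is the bond from C9 to C2, which makes C2 the ring-bound carbon of a cyano group with N7 as its terminal atom, and the formal charges of the reactant are gone.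

Both barriers are electronic energies in the gas phase, counted from the reactant at its lowest located minimum, on geometries from B3LYP-D3(BJ)/def2-SVP. This step's barrier is 42.2 kcal/mol at B3LYP-D3(BJ)/def2-SVP and 39.6 kcal/mol at B3LYP-D3(BJ)/def2-TZVP: it moves by -2.6 kcal/mol. Eight of ten of the 192 steps of its class computed alike show a move between -3.4 kcal/mol and -2.5 kcal/mol, with a median of -2.8 kcal/mol: this step lies inside that span. In eight of ten or more of these steps the class's median, added to the barrier at B3LYP-D3(BJ)/def2-SVP, gave the barrier at B3LYP-D3(BJ)/def2-TZVP to within 0.6 kcal/mol: on a next step of the class computed alike allow for that much. Held against this step: the sum, 39.4 kcal/mol, lies 0.2 kcal/mol from the barrier at B3LYP-D3(BJ)/def2-TZVP, 39.6 kcal/mol: inside the allowance.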